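The forecaster thought first of a ring closure in which the azide would add across the alkene in a single event. That reading starts from the drawn structures. Partner A is `C[Si](C)(C)[N:9]=[N+:2]=[N-:1]`, which bears N1, N2 and N9, and partner B is `[CH2:6]=[CH:8]C(=O)OC`, which bears C6 and C8. In partner A the trimethylsilyl group sits on N9, and N9, N2 and N1 follow one another in a chain. In partner B the ester group sits on C8, and C6 is the methylene end of the double bond. In the product `COC(=O)[C@H:8]1[CH2:6][N:9]([Si](C)(C)C)[N:2]=[N:1]1` the two new bonds N9-C6 and N1-C8 close a ring of five atoms.

The forecaster reasoned that the ester group would pull electron density out of the double bond. It thought that this pull should make C6 the readier carbon to accept electrons. The forecaster judged that N9 would carry the greater share of the donating ability of the azide. It therefore expected the N9-C6 contact to be the shorter of the two at the saddle point. The forecaster argued that C8 would be the poorer acceptor and that N1 would be the weaker donor. It expected N1-C8 to be the longer contact for these reasons. The forecaster pictured both contacts as still stretched against ordinary single bonds, and it concluded that the transition state should be central. On the energy side the forecaster assumed that the silyl group would take some edge off the azide as a nucleophile. It guessed a middling barrier from the complex for an azide meeting an alkene with one ester group.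

Now to what the calculation has for the geometry. The reacting atoms form a ring of five atoms at the saddle point, with the ester s-cis, and the path runs in one stage. The optimised structure has N9-C6 measuring 1.98 Å at the transition state. The forecast of 2.15 Å for N9-C6 was 0.17 Å too long. At the end of the path this same bond settles, with N9-C6 measuring 1.47 Å at the product end of the path. The other contact shows N1-C8 measuring 2.20 Å at the transition state. On that distance, the forecast of 2.30 Å for N1-C8 was 0.10 Å too long, which counts as a hit.

How far have the bonds come at this point? A word on the yardstick: the bond orders are of Wiberg's kind, in the IAO basis and the charges are IAO charges, at B3LYP-D3(BJ)/def2-SVP. By that yardstick N9-C6 stands at 47% of its change in bond order at the transition state, and N1-C8 stands at 35% of its change in bond order. The carbon-carbon bond of partner B shows a C6-C8 bond order of 1.45. On average the two forming bonds stand at 41% of their change in bond order. As to where the saddle point lies along the path, the blind forecast that the transition state would be central holds: this is a central transition state.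

What does it cost to bring the two partners into this shape? For the energies, what follows is electronic energy at ωB97M-V/def2-TZVP on geometries from B3LYP-D3(BJ)/def2-SVP in the gas phase wherever nothing else is named, with each barrier counted from the complex of the two partners. The bookkeeping runs from the separated molecules: the 24.7 kcal/mol of electronic energy to distort partner A, the 8.7 kcal/mol of electronic energy to distort partner B and the electronic interaction energy of -21.6 kcal/mol between them add up to the barrier of 11.8 kcal/mol in electronic energy above the separated molecules at B3LYP-D3(BJ)/def2-SVP in the gas phase. Within that split, the electronic distortion energy of partner A at B3LYP-D3(BJ)/def2-SVP in the gas phase, 24.7 kcal/mol, is larger than that of partner B, 8.7 kcal/mol. Over the whole path the computation returns a reaction energy of -14.8 kcal/mol in electronic energy between the minima at the two ends of the path at ωB97M-V/def2-TZVP//B3LYP-D3(BJ)/def2-SVP in the gas phase. The climb itself comes out as a barrier of 24.2 kcal/mol in electronic energy above the complex of the two partners at ωB97M-V/def2-TZVP//B3LYP-D3(BJ)/def2-SVP in the gas phase. The blind forecast of 17.5 kcal/mol for the barrier in electronic energy above the complex of the two partners at ωB97M-V/def2-TZVP//B3LYP-D3(BJ)/def2-SVP in the gas phase was 6.7 kcal/mol too low.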